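`N#C[C:4]1=[C:9](c2ccc(F)cc2)[O:1][C:7](=[O:2])[C:8]1=[O:10]>>N#C[C:4]([C:9](c1ccc(F)cc1)=[O:1])=[C:8]=[O:10].[C-:7]#[O+:2]`

`CCC[C:9]1=[C:4](C#N)[C:8](=[O:10])[C:7](=[O:2])[O:1]1>>CCC[C:9]([C:4](C#N)=[C:8]=[O:10])=[O:1].[C-:7]#[O+:2]`

One class holds both reactions shown: taken from left to right as drawn, either one is a loss of carbon monoxide from a furan-2,3-dione to an alpha-oxoketene.

The two structures differ at one position, C9: the 4-fluorophenyl member bears a 4-fluorophenyl ring there, the propyl member a propyl chain. In each member the left-hand side is one molecule containing a five-membered ring. Its ring atoms run O1, C7, C8, C4, C9 and back to O1, with O2 doubly bonded to C7, O10 doubly bonded to C8, and a double bond between C4 and C9. The right-hand side is two molecules, an open-chain alpha-oxoketene and carbon monoxide. C7 and O2 make up the carbon monoxide; the remaining atoms make up the alpha-oxoketene. Two bonds break, O1-C7 and C7-C8, and the ring is gone. No pair of atoms that is unbonded on the left-hand side is bonded on the right-hand side; the new bonds of the right-hand side are multiple bonds between atoms already joined. O1-C9 rises to a double bond, which makes C9 a ketone carbon. C8-C4 rises to a double bond, which completes the ketene unit of C4, C8 and O10. C7-O2 rises to a triple bond. C4-C9 drops to a single bond. On each side the changed group sits directly on C9, an atom whose bonds change, and C9 stands next to O1, one end of the broken bond O1-C7.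

The four reaction energies are computed at B3LYP-D3(BJ)/def2-SVP for the gas phase; two reaction energies within 1.0 kcal/mol of each other are too close to call; otherwise the more negative one is named as the lower; structures are not part of the comparison: reactants and products are those of B3LYP-D3(BJ)/def2-SVP, and so are the harmonic frequencies; for both members the reaction energy is taken between the separate, relaxed molecules of the two sides, right-hand side less left-hand side; the conditions behind a free energy are an ideal gas at 1 atm for each molecule, and 298.15 K; where one molecule becomes two, vibration is traded for the free motion of a further molecule, and the entropy so gained puts the reaction energy in free energy below the electronic one.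

The reaction energies in electronic energy are 27.0 kcal/mol (the 4-fluorophenyl member) and 23.2 kcal/mol (the propyl member); the propyl member's reaction energy is the lower of the two, by 3.8 kcal/mol.

In free energy the reaction energy of the 4-fluorophenyl member is 11.2 kcal/mol and that of the propyl member 7.8 kcal/mol; the propyl member's reaction energy is the lower of the two, by 3.4 kcal/mol.

Subtracting the 4-fluorophenyl member's reaction energy from the propyl member's gives the energy of a formal exchange: the propyl member's reaction forwards, the 4-fluorophenyl member's backwards.

Between electronic energy and free energy the shifts in reaction energy are -15.8 kcal/mol for the 4-fluorophenyl member, -15.4 kcal/mol for the propyl member; the difference was -3.8 kcal/mol and becomes -3.4 kcal/mol: a change of 0.4 kcal/mol.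

The count for this class covers 387 pairs built from 281 reactions: a pair's difference changes by a median of 0.3 kcal/mol, against 15.7 kcal/mol for a reaction energy alone, both as sizes; in eight pairs out of ten the change is 0.6 kcal/mol or less; 227 pairs can be ranked in electronic energy, and in free energy the ranking is unchanged in 219, reversed in none and lost, as too close, in 8; this pair was itself counted for the class.

For a pair of the class that was not counted, the difference in electronic energy serves as the estimate in free energy, to within 0.6 kcal/mol eight times out of ten; in 219 of the 227 ranked pairs the lower member stays the same; a difference changes by 0.3 kcal/mol in the median, a reaction energy on its own shifts by 15.7 kcal/mol: at least twice as much; what is measured is the change of the kind of energy, not the error of the harmonic treatment.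

Held against that rule, this pair's difference changes by 0.4 kcal/mol, within the rule's 0.6 kcal/mol; the ranking is the same both times: the propyl member lies lower in electronic energy and in free energy.

How often such an estimate holds was counted on some computed cases of the class; for further cases it may hold less often.

On the same geometries the more reliable ωB97M-V/def2-TZVP gives electronic reaction energies of +17.3 kcal/mol for the 4-fluorophenyl member and +15.4 kcal/mol for the propyl member.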